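I start from the drawing: `COC(=O)C[N+:4](=[CH2:8])[O-:2].CN(C)[CH:9]=[CH2:3]>>COC(=O)C[N:4]1[CH2:8][CH2:3][C@H:9](N(C)C)[O:2]1`. C8 is a methylene end with no substituent, double-bonded to N4. N4 bears a formal positive charge, O2 with a formal negative charge, and a chain that ends in the ester group. On the other molecule, C9 carries the dimethylamino group. C3 is a methylene end, joined to C9 by a double bond. The step drawn here, read from left to right, is a 1,3-dipolar cycloaddition of a nitrone to an alkene. Partner A is `[CH2:8]=[N+:4]([O-:2])CC(=O)OC`, which bears O2, N4 and C8, and partner B is `[CH2:3]=[CH:9]N(C)C`, which bears C3 and C9.

Now the bonds. Two bonds form: C8-C3 and O2-C9. C8-N4 drops to a single bond, and C3-C9 drops to a single bond. The product `COC(=O)CN1CC[C@H](N(C)C)O1` has a ring of five atoms.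

Before I look at any result, I write down what the forecaster expected from these structures. The forecaster reasoned that the dimethylamino group would polarise the alkene strongly. It reasoned that C3 should be the electron-rich end and that C9 should be the electron-poor one. The forecaster expected C3 to attack C8 and O2 to close onto C9. The forecaster expected C8-C3 to be further along than O2-C9 at the transition state. C8-C3 should stand clearly shortened toward a single bond, while O2-C9 should stay long. The forecaster judged that partner B should be a good nucleophile and that a nitrone carbon with no substituent should be reactive. It reasoned that a charge-separated transition state would still cost some enthalpy above the complex.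

Now I go to the saddle point. The optimised structure has lengths of 2.12 Å for C8-C3 and 2.40 Å for O2-C9 at the transition state. The finished ring shows C8-C3 measuring 1.54 Å at the product end of the path and O2-C9 measuring 1.47 Å. Concerning the carbon-carbon distance, the blind forecast of 2.15 Å for C8-C3 at the transition state is 0.03 Å longer than the calculated value and counts as a hit. The forecast of 2.55 Å for O2-C9 is 0.15 Å longer than the calculated value and counts as a hit.

Next I want bond orders. The bond orders are of Wiberg's kind, in the IAO basis and the charges are IAO charges, at B3LYP-D3(BJ)/def2-SVP. At the saddle point I read a C8-C3 bond order of 0.42 at the transition state and an O2-C9 bond order of 0.21. C8-C3 has covered 42% of the way to its product bond order. O2-C9 has covered 23% of the way to its product bond order. Along the path O2-C9 lags behind C8-C3. The blind forecast that C8-C3 would be further along than O2-C9 at the transition state has the numbers leaning in its favour: they put C8-C3 ahead, though not by enough on every measure for a firm call.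

Where on the path does the saddle point lie? The saddle point is early. On average the two forming bonds stand at 33% of their change in bond order at the transition state. Is there any intermediate stop? The path has a single stage.

Which partner gives electrons? Partner B has given up 0.16 e of charge at the transition state, and partner A has taken up 0.16 e of charge at the transition state. Then the frontier orbitals: the gap from the HOMO of partner B to the LUMO of partner A at B3LYP-D3(BJ)/def2-SVP, 4.3 eV, is smaller than the gap from the HOMO of partner A to the LUMO of partner B at B3LYP-D3(BJ)/def2-SVP, 7.4 eV.

Now the height of the climb. Energies are given in enthalpy at ωB97M-V/def2-TZVP//B3LYP-D3(BJ)/def2-SVP in the gas phase and a barrier is counted from the complex of the two partners, unless something else is named. The calculation gives a barrier of 13.4 kcal/mol in enthalpy above the complex of the two partners at ωB97M-V/def2-TZVP//B3LYP-D3(BJ)/def2-SVP in the gas phase. The blind forecast of 11.0 kcal/mol for the barrier in enthalpy above the complex of the two partners at ωB97M-V/def2-TZVP//B3LYP-D3(BJ)/def2-SVP in the gas phase lies 2.4 kcal/mol under the calculated value.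

What does it cost to bend each partner into shape? The 15.7 kcal/mol of electronic energy to distort partner A, the 5.7 kcal/mol of electronic energy to distort partner B and the electronic interaction energy of -18.8 kcal/mol between them add up to the barrier of 2.6 kcal/mol in electronic energy above the separated molecules at B3LYP-D3(BJ)/def2-SVP in the gas phase.

Where does the step end? I land on a reaction energy that comes to -29.8 kcal/mol in enthalpy between the minima at the two ends of the path at ωB97M-V/def2-TZVP//B3LYP-D3(BJ)/def2-SVP in the gas phase.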